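Start with the bonds to be made and broken between the labelled atoms of `[H]/N=[C:2](/C)[O:9][CH:3]1C[CH2:6]1>>[H]/N=[C:2](/C)[CH2:6]C[CH:3]=[O:9]`. What changes in this step is this: a carbon-carbon bond forms, a carbon-carbon bond breaks, a carbon-oxygen bond breaks and a carbon-oxygen single bond becomes a double bond; the class of this step holds steps that start from one molecule, taken from two public data sets and computed anew, that share one pattern of such changes with it. The class takes in which changing bonds share an atom and leaves out all else in a structure; in size the members go up to 10 non-hydrogen atoms.

Now put the labels on those changes. C2-C6 forms, C3-C6 breaks, C2-O9 breaks, and O9-C3 rises to a double bond. What do these atoms carry in the reactant? C2 bears a methyl group and a double bond to a nitrogen with one hydrogen, and its single bond to O9 links this unit to the ring. O9 bridges C2 and C3. C3 is a ring carbon with one hydrogen. C6 is a methylene carbon of the same three-membered ring, and a further methylene carbon completes that ring. Which atoms make up the ring at the saddle point? C2, O9, C3 and C6 are the reacting atoms, and there they form a ring of four atoms. And what is new in the product? You now have an open chain: C2 bears C6 where it bore O9, and C3, with its one hydrogen, ends the chain as an aldehyde carbon double-bonded to O9.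

Both barriers count from the minimum at the reactant end of the path, at B3LYP-D3(BJ)/def2-SVP in the gas phase, with geometries and harmonic frequencies of that level; in this class one molecule passes through the saddle point. Zero-point energy is what a molecule's vibrations keep at absolute zero; a barrier takes in its change from starting point to saddle point. This step's barrier goes from 76.8 kcal/mol in electronic energy to 73.7 kcal/mol with zero-point energy: by -3.1 kcal/mol. 101 steps of the class are counted: their median correction is -3.2 kcal/mol, and four of five run from -4.4 kcal/mol to -2.2 kcal/mol; this step's correction lies inside that range. A margin of 1.2 kcal/mol around the electronic barrier less 3.2 kcal/mol took in at least four in five of these steps: keep it for a further step. Checked on this step itself: 73.6 kcal/mol from the rule, 73.7 kcal/mol from the calculation, a distance of 0.1 kcal/mol, inside the margin.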